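`CC(C)(C)[S@:5](=[O:1])[S:4][CH2:3]c1cccc(Cl)c1`

What exactly changes when this one molecule becomes two, and which atoms carry the change?

Begin with the groups on and next to the reacting atoms. A tert-butyl group sits on S5, which is drawn with a defined configuration and bears O1 through a double bond. S4 links S5 to C3. C3 is a methylene carbon: H3 is one of its two hydrogens, and it also carries a phenyl ring with a chlorine atom in the meta position. Here is the reaction as drawn: `CC(C)(C)[S@:5](=[O:1])[S:4][CH2:3]c1cccc(Cl)c1>>CC(C)(C)[S:5][OH:1].Clc1cccc([CH:3]=[S:4])c1`. As drawn, from left to right, this step is a syn elimination of a thiosulfinate over five centres, giving a thiocarbonyl compound and a sulfenic acid.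

On the left stands a single molecule, the thiosulfinate `CC(C)(C)[S@:5](=[O:1])[S:4][CH2:3]c1cccc(Cl)c1`. On the right stand two molecules: the sulfenic acid `CC(C)(C)[S:5][OH:1]` and the thiocarbonyl compound `[S:4]=[CH:3]c1cccc(Cl)c1`, a thioaldehyde. One bond is new on the product side: H3-O1 forms, and O1 becomes the hydroxyl oxygen of the acid. Two bonds are gone: H3-C3 breaks, and S4-S5 breaks, the link between the atoms that end up in separate product molecules. Of the bonds that remain, C3-S4 rises to a double bond, and S5-O1 drops to a single bond. The five atoms H3, O1, S5, S4 and C3 form the ring of the transition state.

The class is one in which one molecule becomes two; a reaction energy here is the product side's energy less the reactant side's, taken between the separate, relaxed molecules of the two sides; a single level serves throughout, B3LYP-D3(BJ)/def2-SVP in the gas phase, for geometries and harmonic frequencies too; 298.15 K, every species an ideal gas at 1 atm; the entropy term means minus the temperature times the entropy of the product side less that of the reactant side, so lost entropy shows as a plus. The correction of this step is -14.0 kcal/mol: its reaction energy is 14.6 kcal/mol in electronic energy and 0.6 kcal/mol in free energy. By itself the entropy term is -12.3 kcal/mol: each of the two products has translation and rotation of its own, where the one reactant had a single share; the rest of the correction, -1.7 kcal/mol, is zero-point energy and thermal enthalpy. Taking every class together, over 8,900 computed steps in which one molecule becomes two, none larger than 27 non-hydrogen atoms, the middle one of the corrections is -15.2 kcal/mol; four in five stay between -17.1 kcal/mol and -13.4 kcal/mol; for a similar step of a class not counted here the rule by the count of molecules says: take 15.2 kcal/mol off its electronic reaction energy; margin 1.9 kcal/mol. The margin is too narrow for some kinds of splitting, though, which take off about 18 kcal/mol. In this one class 96 steps are counted: median correction -14.2 kcal/mol, four fifths of them between -15.5 kcal/mol and -13.5 kcal/mol; the step told here stands inside that range. The reaction energy in free energy of a further step of this class is estimated as its electronic reaction energy less 14.2 kcal/mol, the margin being 1.3 kcal/mol (how far that range reaches from its median: at least four in five of the counted steps stay within that margin); a margin here is on the correction alone, not on the reaction energy's own accuracy. On this step the rule by the count of molecules gives -0.6 kcal/mol against 0.6 kcal/mol computed: 1.2 kcal/mol apart, inside the count's margin of 1.9 kcal/mol. With the class known, 14.6 kcal/mol less 14.2 kcal/mol comes to 0.4 kcal/mol, which leaves 0.2 kcal/mol to the computed 0.6 kcal/mol, inside the class's margin of 1.3 kcal/mol; the nearer estimate is the class's.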